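`C=CC[N+:2](=[CH2:8])[O-:9].CO[C:6]#[CH:3]`

An allyl group sits on N2 and a methoxy group on C6 in the step as drawn: `C=CC[N+:2](=[CH2:8])[O-:9].CO[C:6]#[CH:3]>>C=CC[N:2]1[CH2:8][CH:3]=[C:6](OC)[O:9]1`. The step drawn here, read from left to right, is a 1,3-dipolar cycloaddition of a nitrone to an alkyne.

What is each molecule on the left? The nitrone `C=CC[N+:2](=[CH2:8])[O-:9]` has N2 with a formal positive charge, double-bonded to the methylene end C8 and single-bonded to O9, which has a formal negative charge. Its allyl group ends in a carbon-carbon double bond that is not among the reacting atoms. The alkyne `[CH:3]#[C:6]OC` has a triple bond between C3, which carries one hydrogen, and C6, which is joined to the oxygen of the methoxy group.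

What is the molecule on the right? The product `C=CC[N:2]1[CH2:8][CH:3]=[C:6](OC)[O:9]1` is a five-membered ring of N2, C8, C3, C6 and O9, with no formal charges.

Which bonds are new? C8-C3 forms between the methylene end and the terminal alkyne carbon, and O9-C6 forms between the negatively charged oxygen and the methoxy-bearing carbon.

Which bonds are gone? No pair of bonded atoms comes apart. C8-N2 drops to a single bond, and C3-C6 is a double bond on the product side. C6 has two oxygen neighbours there, O9 and the methoxy oxygen.

Reaction energies are differences between the separate, relaxed molecules of the two sides; the geometries come from B3LYP-D3(BJ)/def2-SVP and stay the same at both levels; all energies are electronic energies in the gas phase. From M06-2X/def2-TZVP to ωB97M-V/def2-TZVP this step's reaction energy goes from -58.7 kcal/mol to -61.5 kcal/mol, a shift of -2.8 kcal/mol. Within the class, over 416 counted steps, the median shift is -2.8 kcal/mol, with eight of ten between -3.7 kcal/mol and -1.9 kcal/mol; this step, one of those counted, lies inside that span. As to a further step of the class, its reaction energy at M06-2X/def2-TZVP less 2.8 kcal/mol stands for the one at ωB97M-V/def2-TZVP, with a margin of 0.9 kcal/mol (how far the span above reaches from its median); that margin is on the change of level alone. Worked on this step, -58.7 kcal/mol less 2.8 kcal/mol makes -61.5 kcal/mol: the value at ωB97M-V/def2-TZVP, to the tenth.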